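`CC[C:5](C)=[N+:9]=[N-:2].NC(=O)[CH:1]=[CH2:7]`

Start with the ring, and trace it with your finger. Five atoms take part: C5, N9 and N2 from one molecule, C7 and C1 from the other. Go round it as C5, N9, N2, C7, C1 and back to C5, and you have passed every bond that matters in this step.

Now the two molecules themselves. The diazo compound is `CC[C:5](C)=[N+:9]=[N-:2]`. Its carbon C5 carries an ethyl group and a methyl group and is drawn with a double bond to N9, which bears the formal positive charge; the end nitrogen N2 bears the formal negative charge. The other partner is `NC(=O)[CH:1]=[CH2:7]`, where C1 holds the amide group and C7 is the methylene end. The product is `CC[C@:5]1(C)[N:9]=[N:2][CH2:7][C@@H:1]1C(N)=O`, a ring with a nitrogen-nitrogen double bond inside it.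

What has to happen? Two bonds form. C5-C1 forms between the substituted diazo carbon and the alkene carbon that holds the amide group. N2-C7 forms between the end nitrogen and the methylene end. Inside the partners, C5-N9 drops to a single bond, and C1-C7 drops to a single bond.

That leaves you with three questions. Where on the path does the transition state lie? How do the two new bonds stand relative to each other at that point? How high is the barrier?

Two conventions, then we walk. On the energies, energies are given in electronic energy at B3LYP-D3(BJ)/def2-SVP in the gas phase, unless something else is named, and a barrier is counted from the complex of the two partners. On the bonding, bond orders are Wiberg bond orders in the IAO basis and charges are IAO charges.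

Begin at the reactant end and look at the two gaps that must close, C5 to C1 and N2 to C7. In the calculation, at 4% of the stretch of the path in which the bonds change the electronic energy at B3LYP-D3(BJ)/def2-SVP in the gas phase is 3.7 kcal/mol above the complex of the two partners, with C5-C1 at 2.71 Å (bond order 0.06), N2-C7 at 2.59 Å (0.09).

Where is the top? Along the computed path, the transition state comes at 44% of the stretch of the path in which the bonds change. Is that a position toward one end? Yes: judged by how far the bond changes have come, the transition state is early.

And the two new bonds at that top? According to the bond orders, at the transition state, N2-C7 and C5-C1 are about equally far along. You can also ask where each bond passes the midpoint of its own change. For the carbon-carbon bond, C5-C1 reaches half of its change at 57% of the stretch of the path in which the bonds change. For the nitrogen-carbon bond, N2-C7 reaches half of its change at 55% of that stretch. Is there any resting place between the partners and the ring? Here the path has a single stage.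

Now move on beyond the top and look at the same two distances again, and at the sign of the energy. The calculation finds that at 76% of the stretch of the path in which the bonds change the electronic energy at B3LYP-D3(BJ)/def2-SVP in the gas phase is 0.9 kcal/mol below the complex of the two partners, with C5-C1 at 1.94 Å (bond order 0.71), N2-C7 at 1.80 Å (0.76).

Last, the height of the top itself. The path we have followed has an 11.7 kcal/mol barrier in electronic energy above the complex of the two partners at B3LYP-D3(BJ)/def2-SVP in the gas phase. Taking the same geometries to the second method yields a 12.6 kcal/mol barrier in electronic energy above the complex of the two partners at ωB97M-V/def2-TZVP//B3LYP-D3(BJ)/def2-SVP in the gas phase.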